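Two bonds have to be made in `COC(=O)[N-:5]/[N+:8](C)=[N:3]/C.C[Se][CH:4]=[CH2:1]>>COC(=O)[N:5]1[N:8](C)[N:3](C)[CH2:1][C@H:4]1[Se]C`: N3-C1 and N5-C4. The step drawn here, read from left to right, is a 1,3-dipolar cycloaddition of an azimine to an alkene. The azimine `C/[N:3]=[N+:8](\C)[N-:5]C(=O)OC` is an open chain of three nitrogen atoms, neutral overall, with its two formal charges on neighbouring atoms. N5, at one end of the chain, has the formal negative charge and carries a methoxycarbonyl group. The central N8 has the formal positive charge, carries a methyl group and is double-bonded to N3, which carries a methyl group of its own. The alkene `[CH2:1]=[CH:4][Se]C` has a methylene end, C1, while C4 carries one hydrogen and a methylseleno group, whose selenium atom links C4 to a methyl group. No bond is gone on the product side: N3-N8 drops to a single bond, and C1-C4 drops to a single bond. The product `COC(=O)[N:5]1[C@H:4]([Se]C)[CH2:1][N:3](C)[N:8]1C` is a saturated ring of five atoms, read round as N5, N8, N3, C1, C4, and it bears no formal charges. C4, joined to N5 and to selenium, is a stereocentre, drawn with a single configuration. The geometries come from B3LYP-D3(BJ)/def2-SVP and stay the same at both levels; a reaction energy is the difference between the separate, relaxed molecules of the two sides; the comparison is of electronic energies in the gas phase. The reaction energy of this step is -36.5 kcal/mol at B3LYP/def2-SVP, -46.2 kcal/mol at B3LYP-D3(BJ)/def2-SVP; the shift is -9.7 kcal/mol. For this class (232 counted steps), the shift has its median at -9.4 kcal/mol; -10.9 kcal/mol to -7.8 kcal/mol holds eight of ten; this step is among those counted and lies inside that span. As to a further step of the class, the class's rule gives its reaction energy at B3LYP-D3(BJ)/def2-SVP as the one at B3LYP/def2-SVP less 9.4 kcal/mol, allowing 1.6 kcal/mol, as far as that span reaches from the median; the margin is on the shift between the two levels alone, not on how accurate either level is. On this step: -36.5 kcal/mol less 9.4 kcal/mol gives -45.9 kcal/mol; at B3LYP-D3(BJ)/def2-SVP the calculation gives -46.2 kcal/mol; 0.3 kcal/mol apart, inside the margin.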